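Two bonds have to be made in `[CH:8]#[N+:9][CH2-:1].C[C:6]#[C:4]Cc1ccccc1>>C[C:6]1=[C:4](Cc2ccccc2)[CH2:1][N:9]=[CH:8]1`, and no bond has to be broken outright: the new ones are C8-C6 and C1-C4. As drawn, from left to right, this step is a 1,3-dipolar cycloaddition of a nitrile ylide to an alkyne. The ylide `[CH:8]#[N+:9][CH2-:1]` has a chain of three heavy atoms: C8 carries one hydrogen and a triple bond to N9, N9 carries the formal positive charge, and C1, a methylene end, carries the formal negative charge. The alkyne `C[C:6]#[C:4]Cc1ccccc1` has C6 and C4 joined by a triple bond, with a methyl group on C6 and a benzyl group on C4, whose phenyl ring has no further substituent. What is new in the product `C[C:6]1=[C:4](Cc2ccccc2)[CH2:1][N:9]=[CH:8]1` is a neutral five-membered ring made of C6, C4, C1, N9 and C8. In that ring C6-C4 is a double bond, with the methyl group on C6 and the benzyl group on C4; C1 is a ring methylene bonded to C4 and N9; and C8, with its one hydrogen, has a double bond to N9 and a single bond to C6. In this class two molecules meet at the saddle point; level, geometries and harmonic frequencies: B3LYP-D3(BJ)/def2-SVP, gas phase; both barriers count from the separated molecules. To the electronic barrier is added the change in zero-point energy, the energy that a molecule's vibrations keep even at absolute zero. This step's barrier is 9.6 kcal/mol in electronic energy and 10.8 kcal/mol with zero-point energy: a correction of +1.2 kcal/mol. 167 steps of the class are counted: their median correction is +0.9 kcal/mol, and four of five run from +0.5 kcal/mol to +1.2 kcal/mol; this step's correction lies at the upper end of that range. On a further step of the class add 0.9 kcal/mol to the electronic barrier and keep a margin of 0.4 kcal/mol: that held in at least four of five counted steps. On this step the rule predicts 10.5 kcal/mol, the calculation finds 10.8 kcal/mol, 0.3 kcal/mol away, inside the margin.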